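Which bonds have to be made and broken in this step, `[N-:3]=[N+:4]=[O:2].CC(C)(C)OC[C:5]#[CH:1]>>CC(C)(C)OC[c:5]1[o:2][n:4][n:3][cH:1]1`?

As drawn, from left to right, this step is a 1,3-dipolar cycloaddition of nitrous oxide to an alkyne.

Two bonds have to be made: O2-C5 and N3-C1. Each joins one end of the nitrous oxide to one carbon of the alkyne. None of the drawn bonds breaks outright; what is lost is multiple bonding in each molecule. Take the left-hand molecule first: an open chain of three atoms, N3, N4 and O2, drawn with two double bonds, with a formal negative charge on N3 and a formal positive charge on N4. O2 and N3 are its two ends and carry nothing else. The right-hand molecule is an ether with a terminal alkyne. C1 is the alkyne's end and bears one hydrogen. C5 is its inner carbon and bears a methylene group, whose oxygen links on to a tert-butyl group. On the product side stands one molecule, with a ring of five atoms: O2, N4, N3, C1 and C5. In that ring O2-N4 drops to a single bond, and the triple bond C5-C1 has become a double bond. The formal charges are gone.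

Both levels are run on one set of geometries, from B3LYP-D3(BJ)/def2-SVP; all energies are electronic energies in the gas phase; each reaction energy is taken between the separate, relaxed molecules of the two sides. At B3LYP-D3(BJ)/def2-SVP this step's reaction energy is -47.7 kcal/mol; at B3LYP-D3(BJ)/def2-TZVP it is -42.0 kcal/mol: the reaction energy shifts by +5.7 kcal/mol. Within the class, over 119 counted steps, the median shift is +5.8 kcal/mol and eight of ten fall between +5.3 kcal/mol and +6.3 kcal/mol; among those counted, this step lies inside that span. For a further step in this class, the class's rule gives that step's reaction energy at B3LYP-D3(BJ)/def2-TZVP as the one at B3LYP-D3(BJ)/def2-SVP plus 5.8 kcal/mol, usually to within 0.5 kcal/mol, that span's farthest reach from its median; what the margin covers is the shift's spread among the counted steps, not the error of either level. On this step: -47.7 kcal/mol plus 5.8 kcal/mol gives -41.9 kcal/mol, against -42.0 kcal/mol at B3LYP-D3(BJ)/def2-TZVP, a gap of 0.1 kcal/mol, inside the margin; the rule aside, 5.7 kcal/mol separates the value at B3LYP-D3(BJ)/def2-SVP from the value at B3LYP-D3(BJ)/def2-TZVP.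

How often such an estimate holds was counted on some computed cases of the class; for further cases it may hold less often.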